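Two diazo compounds meet one alkyne: `CC(C)(C)OC(=O)[CH:5]=[N+:3]=[N-:2]` in the tert-butoxycarbonyl member, `O=S(=O)(c1ccccc1)[CH:5]=[N+:3]=[N-:2]` in the phenylsulfonyl member, and `c1coc([C:6]#[CH:8])n1` in both. In each diazo compound C5 bears one hydrogen and the varied group, and N3 stands between C5 and the terminal N2. In the alkyne C6 bears the oxazolyl ring and C8 bears a hydrogen. The reaction as drawn for the tert-butoxycarbonyl member is `CC(C)(C)OC(=O)[CH:5]=[N+:3]=[N-:2].c1coc([C:6]#[CH:8])n1>>CC(C)(C)OC(=O)[C@H:5]1[N:3]=[N:2][CH:8]=[C:6]1c1ncco1`. Two bonds form, C5-C6 and N2-C8, and a ring of five atoms closes; C5-N3 drops to a single bond, and C6-C8 drops from a triple to a double bond. The one change between the members is the group on C5, an atom that gains a bond.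

The forecaster reasoned that the ester group would conjugate directly with the diazo carbon. It reasoned that this conjugation would make the dipole less nucleophilic at C5 and harder to bend. The forecaster expected the sulfonyl group to withdraw mostly through induction, with much weaker conjugation. C5 should then keep more of its nucleophilic character, and it should bend at less cost on the way to C6. The forecaster concluded that the phenylsulfonyl member would have the lower barrier, and it judged the size of the gap as well.

Unless the sentence names something else, read every energy as electronic energy at ωB97M-V/def2-TZVP on geometries from B3LYP-D3(BJ)/def2-SVP in the gas phase and every barrier as measured from the separated molecules. The blind forecast that the phenylsulfonyl member would have the lower barrier holds: the barrier in electronic energy above the separated molecules at ωB97M-V/def2-TZVP//B3LYP-D3(BJ)/def2-SVP in the gas phase for the phenylsulfonyl member, 13.5 kcal/mol, is lower than that for the tert-butoxycarbonyl member, 16.1 kcal/mol. On the size of the difference, the blind forecast of 2.0 kcal/mol for the gap by which the phenylsulfonyl member would lie below the other, both barriers taken in electronic energy above the separated molecules at ωB97M-V/def2-TZVP//B3LYP-D3(BJ)/def2-SVP in the gas phase, came out 0.6 kcal/mol too small, which counts as a hit. In the calculation, the barrier in electronic energy above the separated molecules at ωB97M-V/def2-TZVP//B3LYP-D3(BJ)/def2-SVP in the gas phase of the phenylsulfonyl member lies 2.6 kcal/mol below that of the tert-butoxycarbonyl member.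

At the transition state of each member the reacting atoms form a ring of five atoms. The varied group stands on C5, and the bond forming at that atom is C5-C6. The tert-butoxycarbonyl member shows a C5-C6 distance of 2.26 Å at the transition state of the tert-butoxycarbonyl member, and the phenylsulfonyl member shows a C5-C6 distance of 2.23 Å at the transition state of the phenylsulfonyl member. The second forming bond joins the terminal nitrogen to the alkyne carbon that bears hydrogen, and there N2-C8 at the transition state of the tert-butoxycarbonyl member, 2.17 Å, is shorter than that bond at the transition state of the phenylsulfonyl member, 2.27 Å.

By bond order is meant the Wiberg bond order in the IAO basis, at B3LYP-D3(BJ)/def2-SVP. On that measure, the mean share of their change in bond order that the two forming bonds have made at the transition state of the tert-butoxycarbonyl member, 29%, and that at the transition state of the phenylsulfonyl member, 27%, are about the same. The transition state is early in both members. As for how evenly the two bonds change, the synchronicity at the transition state of the tert-butoxycarbonyl member, 1.00, is larger than that at the transition state of the phenylsulfonyl member, 0.90. At the end of the step, with the ring closed, the reaction energy in electronic energy between the separate, relaxed molecules of the two sides at ωB97M-V/def2-TZVP//B3LYP-D3(BJ)/def2-SVP in the gas phase for the tert-butoxycarbonyl member, -53.2 kcal/mol, is higher than that for the phenylsulfonyl member, -58.7 kcal/mol. At a second level, the barrier in electronic energy above the separated molecules at B3LYP-D3(BJ)/def2-SVP in the gas phase for the tert-butoxycarbonyl member, 11.8 kcal/mol, is higher than that for the phenylsulfonyl member, 7.4 kcal/mol.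

Does the N2-C8 distance at the transition state go along with the barrier here?

In this pair the lower barrier in electronic energy above the separated molecules at ωB97M-V/def2-TZVP//B3LYP-D3(BJ)/def2-SVP in the gas phase goes with the longer N2-C8 distance at the transition state.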